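The drawing shows what sits on the reacting atoms: `c1(c([c:8]cc(c1)[C@@]1(C(=O)OC)Nc2c(cccc2)-c2ccnc3c2c1c[nH]3)OC[CH:6]=[CH2:3])F>>[nH]1cc2c3c(ccnc31)-c1ccccc1N[C@]2(C(=O)OC)c1cc(c2[c:8]([CH2:3][CH:6]CO2)c1)F`. C8 is a carbon of the fluorinated aryl ring that carries the radical and bears no hydrogen. One of its ring neighbours holds the allyloxy oxygen, and the other bears a hydrogen. The fluorine stands on the next ring carbon beyond the oxygen-bearing one. C3 is the methylene end of the allyl group, and C6 beside it bears one hydrogen and is tied through a methylene group to the oxygen. Between the two structures C3-C8 forms, C3-C6 drops to a single bond, and in the product C6 carries the radical. In kind, the step is an attack of an aryl radical on an allyl group that closes a six-membered ring.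

Two things cannot be read from the drawing: the length of C3-C8 in the transition structure and the height of the barrier. Aryl radicals should add readily to a terminal alkene. The forecaster reasoned that the link through oxygen must bend to bring C3 up to the radical orbital. That bending was thought to cost energy and raise the barrier. One would expect an early transition state with C3-C8 long. The forecaster expected the ring constraint to pull that distance slightly shorter.

What does the optimised geometry say? It has C3-C8 at 2.34 Å in the transition state, against C3-C8 measuring 1.51 Å at the path's product end. The blind guess of 2.30 Å for C3-C8 in the transition state was 0.04 Å too short. And the alkene bond? The computation shows C3-C6 measuring 1.32 Å in the path's first minimum, C3-C6 measuring 1.34 Å at the transition state and C3-C6 measuring 1.48 Å at the path's product end.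

How high is the climb, then? Here gas-phase electronic energy is meant, measured from the minimum on the reactant side. The origin of both energies and geometries is OrbMol v2, a neural network potential. The reactant faces a 7.2 kcal/mol barrier. The blind guess of 8.0 kcal/mol for the barrier turned out 0.8 kcal/mol too high. And where does the step finish? Next comes a reaction energy of -38.3 kcal/mol from the first minimum to the last. The path began from one starting conformer. The potential approximates ωB97M-V/def2-TZVPD.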